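`CO[C:6]1=[CH:8][CH:2]=[CH:5][C@@H:9]1[SiH3:4]>>CO[C@@:6]1([SiH3:4])[CH:8]=[CH:2][CH:5]=[CH:9]1`

`COC(=O)[C:6]1=[CH:8][CH:2]=[CH:5][C@H:9]1[SiH3:4]>>COC(=O)[C@:6]1([SiH3:4])[CH:8]=[CH:2][CH:5]=[CH:9]1`

Each of the two reactions drawn here, read from left to right, is a [1,5]-sigmatropic shift of a silyl group around a cyclopentadiene ring.

One group is all that separates the two drawings: the methoxy member has a methoxy group on C6, bound through its oxygen, and the methoxycarbonyl member has a methoxycarbonyl group on C6, bound through its carbonyl carbon. Each reactant is a cyclopentadiene, a five-membered carbon ring with two double bonds. In both members, C9 is the saturated ring carbon, and it carries a hydrogen and the silyl group, whose silicon is Si4. C6 is its ring neighbour, and the ring runs on from C6 through C8, C2 and C5 back to C9. The bond changes are the same in both members. Si4-C9 breaks and Si4-C6 forms. C6-C8 and C2-C5 each drop to a single bond, while C8-C2 and C9-C5 each rise to a double bond. So the varied group stands directly on a reacting atom: C6 is the carbon that gains the bond to silicon. Each product is again a cyclopentadiene, with C6 now the saturated ring carbon, holding both the silyl group and the varied group, and C9 a doubly bonded ring carbon that keeps its hydrogen.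

The two barriers have one kind of zero: the reactant at its lowest located minimum; every barrier below is computed at B3LYP-D3(BJ)/def2-SVP in the gas phase; no structure is optimised anew for the other kind of energy: geometries and harmonic frequencies are those of B3LYP-D3(BJ)/def2-SVP; which barrier is the lower is said only for gaps over 1.0 kcal/mol; the free energies are for 298.15 K, each molecule taken as an ideal gas at 1 atm.

In electronic energy the calculation gives 20.9 kcal/mol for the methoxy member and 16.0 kcal/mol for the methoxycarbonyl member, a gap of 4.9 kcal/mol with the methoxycarbonyl member as the lower.

In free energy the barrier is 21.2 kcal/mol for the methoxy member and 16.4 kcal/mol for the methoxycarbonyl member; between the two lies a gap of 4.8 kcal/mol, the methoxycarbonyl member being the lower.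

From electronic energy to free energy the methoxy member's barrier moves by +0.3 kcal/mol and the methoxycarbonyl member's by +0.4 kcal/mol; with its sign, as the methoxycarbonyl member's barrier less the methoxy member's, the gap reads -4.9 kcal/mol and then -4.8 kcal/mol: a move of 0.1 kcal/mol.

For the 132 pairs counted in this class, which 107 reactions make up, by size, the median move is 0.5 kcal/mol for a barrier and 0.3 kcal/mol for a gap, and eight gaps of ten move by 0.6 kcal/mol or less; the order that is called in electronic energy, in 98 pairs, stands in free energy in 93, is turned round in none and is too close to call in 5; the count holds this pair too.

Where a further pair of the class comes in, what the gap is in electronic energy serves as the estimate in free energy, and 0.6 kcal/mol is what eight of ten keep within; against a gap's 0.3 kcal/mol, a barrier's own median move is 0.5 kcal/mol: more, but not twice as much; these numbers are on the change of the kind of energy alone, not on how true the harmonic treatment is.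

For this pair the gap's move is 0.1 kcal/mol: within the 0.6 kcal/mol of eight in ten; the pair's order holds: the methoxycarbonyl member has the lower barrier in electronic energy and in free energy.

How often such an estimate holds was counted on some computed cases of the class; for further cases it may hold less often.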